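`CS[C:1]([O:4][CH2:2][CH:7]=[CH2:9])=[CH2:3]`

The ring in which the bonds change has six atoms, C3, C1, O4, C2, C7 and C9, and at the transition state it has the shape of a chair. In the reactant, `C=CCOC(=C)SC`, labelled `CS[C:1]([O:4][CH2:2][CH:7]=[CH2:9])=[CH2:3]`, these atoms form an open chain whose two ends, C3 and C9, are both terminal methylene carbons. C1 carries three groups: a double bond to the methylene carbon C3, a single bond to the ether oxygen O4, and a methylthio group attached through sulfur. The second bond of O4 goes to an allyl group, in which the methylene carbon C2 is joined to C7, and C7, bearing one hydrogen, is joined by a double bond to C9. The methylthio group is the one substituent on the six atoms of the chain; C2, C3, C7 and C9 carry hydrogen atoms alone. The whole reaction is drawn as `CS[C:1]([O:4][CH2:2][CH:7]=[CH2:9])=[CH2:3]>>CS[C:1](=[O:4])[CH2:3][CH2:9][CH:7]=[CH2:2]`. The new bond C3-C9 forms between the two ends of the chain, and O4-C2 breaks in the same step. C1-O4 rises to a double bond while C3-C1 drops to a single bond. C2-C7 rises to a double bond while C7-C9 drops to a single bond. The product, `C=CCCC(=O)SC`, labelled `CS[C:1](=[O:4])[CH2:3][CH2:9][CH:7]=[CH2:2]`, is a thioester and an isomer of the reactant. C1 is its carbonyl carbon, O4 its carbonyl oxygen, and the methylthio group remains on C1. C3 is now a methylene group between C1 and C9, and C9 is a methylene group between C3 and C7. C7 keeps its hydrogen, and C2 is the terminal methylene carbon of the new double bond. The allyl group has thus moved from O4 to C3, to which it is attached through C9.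

A card of this reaction's class is counted over 43 reactions that we have computed ourselves, each with a path that joins its two ends; each is, as drawn, a Claisen-type [3,3]-sigmatropic rearrangement of an allyl vinyl or allyl aryl ether, sulfide or amine; all of them are computed here along the path that passes through a chair-shaped saddle point, and start from an allyl vinyl ether with at most one group, at position 2. A barrier counts from the minimum at the reactant end of the path; all energies are electronic, at ωB97M-V/def2-TZVP//B3LYP-D3(BJ)/def2-SVP in the gas phase. The card's median barrier is 26.8 kcal/mol, and eight of ten of its barriers lie between 22.2 kcal/mol and 31.2 kcal/mol. With each member left out in turn, the median of the others misses its barrier by 2.3 kcal/mol on the mean and comes within two kcal/mol for 60% of them. The card's estimate for this reaction, made without it, comes to 26.9 kcal/mol. Computed for this reaction itself, the barrier is 24.4 kcal/mol. Among the card's barriers this one lies inside the span that holds eight of ten. The estimate came out 2.5 kcal/mol too high, a miss about as large as the card's mean error of 2.3 kcal/mol. At the saddle point, for C3-C9 the card's middle eight tenths run from 2.31 Å to 2.45 Å, the card's estimate is 2.34 Å, the calculated length 2.42 Å; for O4-C2 the card's middle eight tenths run from 1.86 Å to 1.91 Å, the card's estimate is 1.88 Å, the calculated length 1.87 Å. The saddle point is early, judged by how far the bond changes have come.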